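On the ring of `F[c:8]1[n:6][n:10][cH:7][n:1][n:9]1`, C8 carries the fluorine and C7 a hydrogen, each between two ring nitrogens. On the alkene `C[Si](C)(C)/[CH:3]=[CH:2]/C`, C3 bears the trimethylsilyl group and C2 the methyl group. Drawn in full, the step is `F[c:8]1[n:6][n:10][cH:7][n:1][n:9]1.C[Si](C)(C)/[CH:3]=[CH:2]/C>>C[Si](C)(C)[C@H:3]1[C@@H:7]2[N:10]=[N:6][C@@:8](F)([N:9]=[N:1]2)[C@@H:2]1C`. Two bonds form, C8-C2 and C7-C3. C2-C3 drops to a single bond, and N6-N10 and N9-N1 each rise to a double bond. The silyl-bearing carbon ends up bonded to the hydrogen-bearing ring carbon, and the methyl-bearing carbon to the fluorine-bearing one. As drawn, from left to right, this step is a Diels-Alder reaction of an azine with an alkene or allene.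

The forecaster reasoned that the nitrogen-rich ring would be the electron-poor partner and that the alkene would supply electrons. It reasoned that the fluorine should make the ring more reactive than the parent heterocycle. The forecaster expected the methyl and silyl groups to release electrons mildly toward the double bond. That pairing should bring the barrier below that of an unactivated pair. The forecaster judged that the silyl group and the need to pyramidalize two ring carbons would hold the barrier up. It reasoned that the step would trade one carbon-carbon pi bond and two ring pi bonds for two sigma bonds. The forecaster expected a strongly downhill step.

For the numbers that come next, unless something else is named, an energy here is an electronic energy at ωB97M-V/def2-TZVP on geometries from B3LYP-D3(BJ)/def2-SVP in the gas phase and a barrier is counted from the separated molecules. The calculation gives a barrier that comes to 10.0 kcal/mol above the separated molecules, in electronic energy at ωB97M-V/def2-TZVP//B3LYP-D3(BJ)/def2-SVP in the gas phase. On the height of the climb, the blind forecast of 19.0 kcal/mol for the barrier in electronic energy above the separated molecules at ωB97M-V/def2-TZVP//B3LYP-D3(BJ)/def2-SVP in the gas phase turned out 9.0 kcal/mol too high.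

A second count of the same climb comes out as a barrier that comes to 16.2 kcal/mol above the complex of the two partners, in electronic energy at ωB97M-V/def2-TZVP//B3LYP-D3(BJ)/def2-SVP in the gas phase. The gap between the two starting points can also be read on the method used for the geometries. Counted from the complex of the two partners the barrier in electronic energy at B3LYP-D3(BJ)/def2-SVP in the gas phase is 9.6 kcal/mol higher than counted from the separated molecules. One caution: in a basis of this size each partner borrows the other's basis functions once the two are close, which lowers the complex and the transition state by a few kcal/mol against the separated molecules (basis-set superposition).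

Next comes the choice of method. Level after level on the same structures (the saddle point and the minima on both sides, from B3LYP-D3(BJ)/def2-SVP), the barrier in electronic energy above the separated molecules in the gas phase reads 4.4 kcal/mol at B3LYP-D3(BJ)/def2-SVP, 9.7 kcal/mol at B3LYP-D3(BJ)/def2-TZVP, 4.9 kcal/mol at M06-2X/6-31G(d), 5.9 kcal/mol at PBE0-D3(BJ)/def2-TZVP and 10.0 kcal/mol at ωB97M-V/def2-TZVP. Taken one at a time, set against B3LYP-D3(BJ)/def2-SVP, B3LYP-D3(BJ)/def2-TZVP//B3LYP-D3(BJ)/def2-SVP raises the barrier, counted from the separated molecules, by 5.3 kcal/mol; both barriers are in electronic energy in the gas phase. In the same way, set against B3LYP-D3(BJ)/def2-SVP, M06-2X/6-31G(d)//B3LYP-D3(BJ)/def2-SVP moves the barrier, counted from the separated molecules, by 0.5 kcal/mol: the two values count as about the same; both barriers are in electronic energy in the gas phase. Likewise, set against B3LYP-D3(BJ)/def2-SVP, PBE0-D3(BJ)/def2-TZVP//B3LYP-D3(BJ)/def2-SVP raises the barrier, counted from the separated molecules, by 1.5 kcal/mol; both barriers are in electronic energy in the gas phase.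

Solvent comes last. Going from the gas phase to a conductor-like polarizable continuum model of acetonitrile at B3LYP-D3(BJ)/def2-SVP, in electronic energy, moves the barrier, counted from the separated molecules, by 0.1 kcal/mol: the two values count as about the same, and going from the gas phase to the SMD (solvation model based on density) continuum model of acetonitrile at B3LYP-D3(BJ)/def2-SVP, in electronic energy, raises the barrier, counted from the separated molecules, by 1.4 kcal/mol. For the other solvent, going from the gas phase to a conductor-like polarizable continuum model of toluene at B3LYP-D3(BJ)/def2-SVP, in electronic energy, moves the barrier, counted from the separated molecules, by 0.1 kcal/mol: the two values count as about the same, and going from the gas phase to the SMD (solvation model based on density) continuum model of toluene at B3LYP-D3(BJ)/def2-SVP, in electronic energy, raises the barrier, counted from the separated molecules, by 2.4 kcal/mol.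

The step ends at `C[C@@H]1[C@@H]([Si](C)(C)C)[C@H]2N=N[C@]1(F)N=N2`, with both nitrogen pairs still in place as bridges. The path shows a reaction energy of -16.7 kcal/mol between the minima at the two ends of the path, in electronic energy at B3LYP-D3(BJ)/def2-SVP in the gas phase. It also shows a reaction energy of -22.2 kcal/mol between the minima at the two ends of the path, in electronic energy at ωB97M-V/def2-TZVP//B3LYP-D3(BJ)/def2-SVP in the gas phase. The whole step has a reaction energy of -28.5 kcal/mol between the separate, relaxed molecules of the two sides, in electronic energy at ωB97M-V/def2-TZVP//B3LYP-D3(BJ)/def2-SVP in the gas phase. The blind forecast of -32.0 kcal/mol for the reaction energy in electronic energy between the separate, relaxed molecules of the two sides at ωB97M-V/def2-TZVP//B3LYP-D3(BJ)/def2-SVP in the gas phase turned out 3.5 kcal/mol too low.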